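`C[c:4]1[cH:8][cH:5]c(=O)o[cH:1]1.c1ccc([C:7]#[CH:6])nc1>>C[C:4]1=[CH:8][C@H:5]2C(=O)O[C@@H:1]1[CH:6]=[C:7]2c1ccccn1`

`C[c:4]1[cH:8][cH:5]c(=O)o[cH:1]1.CC(C)(C)[C:7]#[CH:6]>>CC(C)(C)[C:7]1=[CH:6][C@H:1]2OC(=O)[C@@H:5]1[CH:8]=[C:4]2C`

One class holds both reactions shown: taken from left to right as drawn, either one is a Diels-Alder reaction of a 2-pyrone with an alkyne.

The 2-pyridyl member and the tert-butyl member start from the same pyrone, `C[c:4]1[cH:8][cH:5]c(=O)o[cH:1]1`: a six-membered ring holding one oxygen, with a carbonyl carbon between that oxygen and C5, and a methyl group on C4. In both members, the partner on the left-hand side is a terminal alkyne, with its triple bond between C7 and C6 and a hydrogen on C6. For the 2-pyridyl member this partner is `C#Cc1ccccn1`; for the tert-butyl member it is `C#CC(C)(C)C`. On the right-hand side of each reaction stands one bicyclic molecule: `CC1=C[C@H]2C(=O)O[C@@H]1C=C2c1ccccn1` for the 2-pyridyl member and `CC1=C[C@H]2C(=O)O[C@@H]1C=C2C(C)(C)C` for the tert-butyl member.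

The right-hand side has two bonds that the left-hand side has not: C5-C7 forms and C1-C6 forms. No link between two atoms is gone altogether. C5-C8 drops to a single bond, and so does C4-C1; C8-C4 rises to a double bond; C7-C6 drops to a double bond.

The one group that is changed is the group on C7: a 2-pyridyl ring, attached through the carbon next to its ring nitrogen, in one member, and a tert-butyl group, attached through its quaternary carbon, in the other. It sits directly on an atom whose bonds change, on both sides of the reaction. On the left-hand side, C7 carries it beside the triple bond to C6; on the right-hand side, C7 carries it beside the new bond to C5 and the double bond to C6.

In the solvent model no structure is relaxed again: reactants and products stand as optimised in the gas phase; one definition serves both members: right-hand side less left-hand side, taken between the separate, relaxed molecules of the two sides; lower means more negative or less positive, and a lower member is named only where the two differ by more than 1.0 kcal/mol; only the medium changes; the reaction energies stay electronic and at B3LYP-D3(BJ)/def2-SVP.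

For the reaction energy in the gas phase the calculation returns -42.7 kcal/mol for the 2-pyridyl member and -39.4 kcal/mol for the tert-butyl member: the 2-pyridyl member is lower in reaction energy by 3.3 kcal/mol.

In a conductor-like polarizable continuum model of acetonitrile, -40.1 kcal/mol is computed as the reaction energy of the 2-pyridyl member, -37.5 kcal/mol as that of the tert-butyl member: a difference of 2.6 kcal/mol, and the 2-pyridyl member lies lower.

The difference, the tert-butyl member's reaction energy less the 2-pyridyl member's, is itself a reaction energy: that of a formal exchange, the tert-butyl member's reaction run forwards and the 2-pyridyl member's run backwards.

From the gas phase to the conductor-like model of acetonitrile, +2.6 kcal/mol is the shift of the 2-pyridyl member's reaction energy and +1.9 kcal/mol that of the tert-butyl member's; the difference reads +3.3 kcal/mol in the gas phase and +2.6 kcal/mol in the conductor-like model of acetonitrile and so changes by 0.7 kcal/mol.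

From 315 reactions of this class 533 pairs were formed and counted: the median shift of a reaction energy is 2.0 kcal/mol in size, the median change of a difference 0.5 kcal/mol; eight in ten differences change by 0.9 kcal/mol or less; a lower member is named in the gas phase in 414 pairs; in the conductor-like model of acetonitrile that member stays lower in 383, gives way in none, and the call is too close in 31; that count includes this pair.

For a pair of the class that was not counted, the difference in the gas phase serves as the estimate in the conductor-like model of acetonitrile, to within 0.9 kcal/mol eight times out of ten; of the 414 ranked pairs the ranking survives in 383; one reaction energy alone shifts by 2.0 kcal/mol in the median, at least double the 0.5 kcal/mol of a difference; agreement between the two settings is counted; the accuracy of the continuum model is a separate matter.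

In this pair the difference changes by 0.7 kcal/mol, within the rule's 0.9 kcal/mol; the 2-pyridyl member stays the lower member, in the gas phase and in the conductor-like model of acetonitrile.

How often such an estimate holds was counted on some computed cases of the class; for further cases it may hold less often.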